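`c1cncc([C:1](=[CH:9]/[CH:3]=[CH2:5])/[CH:4]=[CH:2]\[CH3:10])c1`

A: Start with C1. It carries a pyridine ring and two arms: one runs through C9 and C3 to a methylene end at C5, and the other runs through C4 and C2 to a methyl group at C10.

B: And the step as drawn?

A: `c1cncc([C:1](=[CH:9]/[CH:3]=[CH2:5])/[CH:4]=[CH:2]\[CH3:10])c1>>c1cncc([C:1](/[CH:9]=[CH:3]\[CH3:5])=[CH:4]/[CH:2]=[CH2:10])c1`

A: H10 leaves C10 and lands on C5, so the H10-C10 bond breaks and the H10-C5 bond forms. Along the chain, C10-C2 rises to a double bond, C2-C4 drops to a single bond, C4-C1 rises to a double bond, C1-C9 drops to a single bond, C9-C3 rises to a double bond and C3-C5 drops to a single bond.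

A: The step drawn here, read from left to right, is a [1,7]-sigmatropic hydrogen shift.

B: What would one expect from the structures alone?

A: The forecaster reasoned that the pathway was allowed and that the chain was long enough to coil. It reasoned that the climb would pay for rotation into a helical arrangement and for the bond changes themselves. The forecaster reasoned that both sides carried the propenyl arm with the same double-bond geometry. It expected the two minima to be essentially equal in energy.

B: How high is the climb?

A: One convention comes ahead of the answer: what follows is electronic energy at ωB97M-V/def2-TZVP on geometries from B3LYP-D3(BJ)/def2-SVP in the gas phase wherever nothing else is named, with each barrier counted from the reactant at its lowest located minimum. The calculation gives a barrier of 27.2 kcal/mol in electronic energy above the reactant at its lowest located minimum at ωB97M-V/def2-TZVP//B3LYP-D3(BJ)/def2-SVP in the gas phase. The blind forecast of 26.0 kcal/mol for the barrier in electronic energy above the reactant at its lowest located minimum at ωB97M-V/def2-TZVP//B3LYP-D3(BJ)/def2-SVP in the gas phase lies 1.2 kcal/mol under the calculated value and counts as a hit.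

B: And with zero-point energy included?

A: Next comes a barrier of 25.0 kcal/mol in electronic energy with zero-point energy above the reactant at its lowest located minimum at ωB97M-V/def2-TZVP//B3LYP-D3(BJ)/def2-SVP in the gas phase.

B: Enthalpy?

A: That kind of energy shows a barrier of 24.0 kcal/mol in enthalpy above the reactant at its lowest located minimum at ωB97M-V/def2-TZVP//B3LYP-D3(BJ)/def2-SVP in the gas phase.

B: What is the free energy of activation?

A: It is the height of the saddle point on the scale that fixes the rate of a step. For this step we have a barrier of 26.6 kcal/mol in free energy (harmonic, 1 atm) above the reactant at its lowest located minimum at ωB97M-V/def2-TZVP//B3LYP-D3(BJ)/def2-SVP in the gas phase.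

B: What about the treatment of low modes?

A: With that treatment the step shows a barrier of 26.3 kcal/mol in free energy (low modes after Grimme, 1 atm) above the reactant at its lowest located minimum at ωB97M-V/def2-TZVP//B3LYP-D3(BJ)/def2-SVP in the gas phase.

B: And the standard state?

A: The harmonic route arrives at a barrier of 26.6 kcal/mol in free energy (harmonic, 1 M) above the reactant at its lowest located minimum at ωB97M-V/def2-TZVP//B3LYP-D3(BJ)/def2-SVP in the gas phase. The other route arrives at a barrier of 26.3 kcal/mol in free energy (low modes after Grimme, 1 M) above the reactant at its lowest located minimum at ωB97M-V/def2-TZVP//B3LYP-D3(BJ)/def2-SVP in the gas phase.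

B: Where does the step lead?

A: The step has a -0.2 kcal/mol reaction energy in electronic energy between the minima at the two ends of the path at ωB97M-V/def2-TZVP//B3LYP-D3(BJ)/def2-SVP in the gas phase. It also shows a -0.2 kcal/mol reaction energy in electronic energy between the minima at the two ends of the path at B3LYP-D3(BJ)/def2-SVP in the gas phase. It carries a 0.0 kcal/mol reaction energy in electronic energy between the separate, relaxed molecules of the two sides at ωB97M-V/def2-TZVP//B3LYP-D3(BJ)/def2-SVP in the gas phase. The blind forecast of 0.5 kcal/mol for the reaction energy in electronic energy between the separate, relaxed molecules of the two sides at ωB97M-V/def2-TZVP//B3LYP-D3(BJ)/def2-SVP in the gas phase lies 0.5 kcal/mol over the calculated value and counts as a hit.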